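Look at the bonds to be made and broken in `C[N+:5](C)([CH2:8][C:1](C(F)F)=[CH2:3])[O-:4]>>C[N:5](C)[O:4][CH2:3][C:1](C(F)F)=[CH2:8]`: C3-O4 forms and C8-N5 breaks. What else changes? C1-C8 rises to a double bond, and C3-C1 drops to a single bond. Now read the two ends. On the left, N5 carries a formal positive charge, O4 a formal negative one, and both methyl groups sit on N5. On the right, both charges are gone and O4 stands between N5 and C3. The difluoromethyl group stays on C1 throughout.

The step drawn here, read from left to right, is a [2,3]-Meisenheimer rearrangement of an allylic amine oxide.

So what does this step cost you? How high is the saddle point, and from which starting point do you count it? Does that number stay put when you change the method or the surroundings? And where does the step end up?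

Before any number, you need the convention: energies are given in electronic energy at ωB97M-V/def2-TZVP//B3LYP-D3(BJ)/def2-SVP in the gas phase and a barrier is counted from the reactant at its lowest located minimum, unless something else is named. The calculation gives a barrier of 22.2 kcal/mol above the reactant at its lowest located minimum, in electronic energy at ωB97M-V/def2-TZVP//B3LYP-D3(BJ)/def2-SVP in the gas phase. Can you start the count somewhere else? You can, and the count then comes to a barrier of 21.4 kcal/mol above the minimum at the reactant end of the path, in electronic energy at ωB97M-V/def2-TZVP//B3LYP-D3(BJ)/def2-SVP in the gas phase. You are still looking at the same saddle point, now with a second zero.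

Now turn to the method. What does each one make of this saddle point? With the saddle point and the minima on both sides kept as optimised at B3LYP-D3(BJ)/def2-SVP, the barrier in electronic energy above the reactant at its lowest located minimum in the gas phase comes to 12.3 kcal/mol at B3LYP-D3(BJ)/def2-SVP, 14.7 kcal/mol at B3LYP-D3(BJ)/def2-TZVP, 23.5 kcal/mol at M06-2X/6-311+G(d,p), 18.1 kcal/mol at ωB97X-D/def2-SVP and 22.2 kcal/mol at ωB97M-V/def2-TZVP. Set each against the geometry's own level: how far does the number move? In electronic energy in the gas phase, the change from B3LYP-D3(BJ)/def2-SVP to B3LYP-D3(BJ)/def2-TZVP//B3LYP-D3(BJ)/def2-SVP raises the barrier, counted from the reactant at its lowest located minimum, by 2.4 kcal/mol. Next, in electronic energy in the gas phase, the change from B3LYP-D3(BJ)/def2-SVP to M06-2X/6-311+G(d,p)//B3LYP-D3(BJ)/def2-SVP raises the barrier, counted from the reactant at its lowest located minimum, by 11.2 kcal/mol. Then, in electronic energy in the gas phase, the change from B3LYP-D3(BJ)/def2-SVP to ωB97X-D/def2-SVP//B3LYP-D3(BJ)/def2-SVP raises the barrier, counted from the reactant at its lowest located minimum, by 5.8 kcal/mol.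

Last come the surroundings. What does a continuum around the molecule do to the count? The barrier, counted from the reactant at its lowest located minimum, rises by 4.6 kcal/mol on the way from the gas phase into a conductor-like polarizable continuum model of acetonitrile, at B3LYP-D3(BJ)/def2-SVP, in electronic energy. With the other model of that solvent, the barrier, counted from the reactant at its lowest located minimum, rises by 3.4 kcal/mol on the way from the gas phase into the SMD (solvation model based on density) continuum model of acetonitrile, at B3LYP-D3(BJ)/def2-SVP, in electronic energy. Now change the solvent: the barrier, counted from the reactant at its lowest located minimum, rises by 2.4 kcal/mol on the way from the gas phase into a conductor-like polarizable continuum model of toluene, at B3LYP-D3(BJ)/def2-SVP, in electronic energy. With the other model again, the barrier, counted from the reactant at its lowest located minimum, rises by 1.3 kcal/mol on the way from the gas phase into the SMD (solvation model based on density) continuum model of toluene, at B3LYP-D3(BJ)/def2-SVP, in electronic energy.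

And where does the step lead? The step shows a reaction energy that comes to -14.3 kcal/mol between the minima at the two ends of the path, in electronic energy at B3LYP-D3(BJ)/def2-SVP in the gas phase. It also has a reaction energy that comes to -10.3 kcal/mol between the minima at the two ends of the path, in electronic energy at ωB97M-V/def2-TZVP//B3LYP-D3(BJ)/def2-SVP in the gas phase.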